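I start with the frontier orbitals of the two molecules in `CO[Si:8]OC.Clc1ccccc1[SiH3:4]>>CO[SiH:8](OC)[SiH2:4]c1ccccc1Cl`. Partner A is `CO[Si:8]OC`, which bears Si8, and partner B is `[SiH3:4]c1ccccc1Cl`, which bears Si4 and H4. The calculation places the HOMO of partner A at -6.5 eV at B3LYP-D3(BJ)/def2-SVP and the LUMO of partner A at -1.1 eV at B3LYP-D3(BJ)/def2-SVP. For partner B it has the HOMO of partner B at -6.9 eV at B3LYP-D3(BJ)/def2-SVP and the LUMO of partner B at -1.0 eV at B3LYP-D3(BJ)/def2-SVP. Which filled orbital faces which empty one across the narrower gap? The gap from the HOMO of partner A to the LUMO of partner B at B3LYP-D3(BJ)/def2-SVP, 5.5 eV, is smaller than the gap from the HOMO of partner B to the LUMO of partner A at B3LYP-D3(BJ)/def2-SVP, 5.8 eV. I note that and turn to the drawing.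

The step drawn here, read from left to right, is an insertion of a silylene into the Si-H bond of a hydrosilane.

Partner A is small. Si8 carries two methoxy groups through their oxygen atoms, and nothing else. That makes two bonds on Si8. Partner B has a benzene ring with a chlorine on it. The ring has six carbons. Si4 stands on one ring carbon, and the chlorine stands on the carbon next to it. Si4 bears three hydrogens, and H4 is one of them. So what has to change? Si8-Si4 forms. Si8-H4 forms. Si4-H4 breaks. Two bonds form and one breaks. In the product Si8 has four bonds: two to oxygen, one to Si4, one to the former H4. The chlorine stays on the ring.

Now the geometry. How long are the three bonds at the transition state? The optimised structure has lengths of 2.40 Å for Si8-Si4 and 1.86 Å for Si8-H4 and 1.69 Å for Si4-H4 at the transition state. I set the ends of the path beside that. The product end has an Si8-Si4 distance of 2.36 Å at the product end of the path and an Si8-H4 distance of 1.50 Å. The reactant end has an Si4-H4 distance of 1.48 Å at the reactant end of the path.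

Distances done, I fix my terms. By bond order is meant the Wiberg bond order in the IAO basis, by charge the IAO charge, at B3LYP-D3(BJ)/def2-SVP. How far has each bond come? At the saddle point the calculation finds a bond order of 0.67 for Si8-Si4 at the transition state, a bond order of 0.45 for Si8-H4 and a bond order of 0.41 for Si4-H4. On average the three forming and breaking bonds stand at 62% of their change in bond order. Do the three bonds keep pace? At the transition state, Si8-Si4 is further along than Si8-H4, and Si8-Si4 is further along than Si4-H4 at the transition state. Where does this point lie between reactant and product? This is a late transition state. Does the path break into separate stages? Along the path the bonds change in one stage.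

Now the electrons. Which partner gives them? Partner A has given up 0.09 e of charge at the transition state, and partner B has taken up 0.09 e of charge at the transition state. I check this on Si8, which carries 0.74 e on Si8 at the reactant end of the path and 0.85 e on Si8 at the transition state.

Only now the energy. Unless something else is named, barriers are counted from the separated molecules and given in electronic energy, in the gas phase, at ωB97M-V/def2-TZVP//B3LYP-D3(BJ)/def2-SVP. How high is the climb? The computed step costs a barrier of 25.6 kcal/mol at ωB97M-V/def2-TZVP//B3LYP-D3(BJ)/def2-SVP in the gas phase, in electronic energy, above the separated molecules. Where does it end? The step closes with a reaction energy of -29.3 kcal/mol at ωB97M-V/def2-TZVP//B3LYP-D3(BJ)/def2-SVP in the gas phase, in electronic energy, between the separate, relaxed molecules of the two sides.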